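Notes to self, starting from the drawing. `O=[C:5]1[CH:9]=[CH:7][C@@:8]1(F)c1ccco1` is a four-membered ring with a carbonyl in it. C5 is the carbonyl carbon. C9 and C7 are the two ring carbons joined by the ring double bond, each with one hydrogen, and C9 is the neighbour of C5. C8 closes the ring between C7 and C5 and carries a fluorine and a furyl ring.

Both paths change the same bonds. C5-C8 breaks. C5-C9 rises to a double bond, which gives the ketene unit. C7-C8 rises to a double bond. C9-C7 drops to a single bond. Written out, one path is `O=[C:5]1[CH:9]=[CH:7][C@@:8]1(F)c1ccco1>>O=[C:5]=[CH:9]/[CH:7]=[C:8](/F)c1ccco1` and the other is `O=[C:5]1[CH:9]=[CH:7][C@@:8]1(F)c1ccco1>>O=[C:5]=[CH:9]/[CH:7]=[C:8](\F)c1ccco1`. The fork is in the new alkene: in `O=[C:5]=[CH:9]/[CH:7]=[C:8](/F)c1ccco1` fluorine and C9 lie trans across C7-C8, the E-alkene, and in `O=C=C/C=C(\F)c1ccco1` they lie cis, the Z-alkene.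

From the structures alone, the forecaster reasoned that the two paths would differ in which way C8 turns as the ring opens. It reasoned that the fluorine would decide this. The forecaster argued that a lone-pair donor on the turning carbon should prefer to rotate outward, away from the breaking bond. Turning inward would push its filled orbital into the forming terminal pi bond, a destabilising filled-filled contact. The forecaster thought that the furyl ring would tolerate the inward position, mistaking its pi system for an acceptor of electron density, when furyl is electron-rich and mainly a pi donor. The forecaster reasoned that the E-alkene path would turn fluorine outward and the furyl ring inward, and that the Z-alkene path would force fluorine inward. The forecaster expected that the E-alkene path would have the lower barrier. The forecaster expected that the ketene carbonyl would damp the effect and leave a clear gap between the two barriers.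

Now the heights of the two saddle points. Barriers are counted from the minimum at the reactant end of the path; unless something else is named they are given in electronic energy, in the gas phase, at ωB97M-V/def2-TZVP//B3LYP-D3(BJ)/def2-SVP. On the ordering of the two paths: the blind forecast that the E-alkene path would have the lower barrier holds: the barrier in electronic energy above the minimum at the reactant end of the path at ωB97M-V/def2-TZVP//B3LYP-D3(BJ)/def2-SVP in the gas phase on the E-alkene path, 26.1 kcal/mol, is lower than that on the Z-alkene path, 32.5 kcal/mol.

Setting the two side by side, the barrier in electronic energy above the minimum at the reactant end of the path at ωB97M-V/def2-TZVP//B3LYP-D3(BJ)/def2-SVP in the gas phase of the E-alkene path lies 6.4 kcal/mol below that of the Z-alkene path, and the E-alkene path is favoured over the Z-alkene path, of the paths computed. The blind forecast of 8.0 kcal/mol for the gap by which the E-alkene path would lie below the other, both barriers taken in electronic energy above the minimum at the reactant end of the path at ωB97M-V/def2-TZVP//B3LYP-D3(BJ)/def2-SVP in the gas phase, came out 1.6 kcal/mol too large, which counts as a hit.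

Now the saddle points themselves, with C5-C8 as the bond to watch. Bond orders are Wiberg bond orders in the IAO basis and charges are IAO charges, at B3LYP-D3(BJ)/def2-SVP. The transition state is late in both paths. The two paths are about the same in the C5-C8 distance, the charge on C5 and the charge on C8, all at the transition state.

Beside these I want the barriers from the geometry step as well. The E-alkene path has a 21.3 kcal/mol barrier in electronic energy above the minimum at the reactant end of the path at B3LYP-D3(BJ)/def2-SVP in the gas phase on the E-alkene path. The Z-alkene path has a 26.5 kcal/mol barrier in electronic energy above the minimum at the reactant end of the path at B3LYP-D3(BJ)/def2-SVP in the gas phase on the Z-alkene path.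

Last stop, the two ketene products. The reaction energy in electronic energy between the minima at the two ends of the path at ωB97M-V/def2-TZVP//B3LYP-D3(BJ)/def2-SVP in the gas phase on the Z-alkene path, -8.6 kcal/mol, is lower than that on the E-alkene path, -5.6 kcal/mol.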